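In `COC(=O)[c:7]1oc(=O)[cH:4][cH:8][cH:2]1.CC(=O)[C:6]#[CH:5]>>COC(=O)[C@@:7]12OC(=O)[C@@H:4]([CH:8]=[CH:2]1)[C:6](C(C)=O)=[CH:5]2`, two bonds have to be made, C4-C6 and C7-C5, and none has to be broken. The step drawn here, read from left to right, is a Diels-Alder reaction of a 2-pyrone with an alkyne. The pyrone `COC(=O)[c:7]1[cH:2][cH:8][cH:4]c(=O)o1` is a six-membered ring of five carbons and one oxygen. The ring oxygen is bonded on one side to C7 and on the other to the lactone carbonyl carbon, which is bonded in turn to C4. C4, C8 and C2 each carry one hydrogen, while C7 carries the methyl ester group. Written with localised bonds, the ring has double bonds at C4-C8 and C2-C7, linked through the single bond C8-C2, and C4 and C7 are the two ends of this four-carbon stretch. The alkyne `[CH:5]#[C:6]C(C)=O` is terminal: C5 carries a hydrogen and C6 carries an acetyl group. The pairing as drawn joins the acetyl-bearing C6 to C4, the carbon next to the lactone carbonyl, and the hydrogen-bearing C5 to C7, the ester-bearing carbon. C4-C8 and C2-C7 each drop to a single bond, C8-C2 rises to a double bond, and the triple bond C6-C5 becomes a double bond. The product `COC(=O)[C@:7]12[CH:2]=[CH:8][C@H:4](C(=O)O1)[C:6](C(C)=O)=[CH:5]2` is bicyclic, with C4 and C7 as bridgeheads joined by three two-atom bridges: the lactone unit, the C8-C2 alkene and the C6-C5 alkene. C4 now bears a hydrogen, the lactone carbonyl, C8 and C6; C7 bears the ester group, the ring oxygen, C2 and C5. Geometries from B3LYP-D3(BJ)/def2-SVP; on them electronic energies in the gas phase, barriers from the separated molecules. 14.4 kcal/mol at B3LYP-D3(BJ)/def2-SVP, 17.7 kcal/mol at B3LYP-D3(BJ)/def2-TZVP: this step's barrier moves by +3.3 kcal/mol between the two. Eight of ten of the 163 steps of its class computed alike show a move between +2.9 kcal/mol and +4.6 kcal/mol, with a median of +3.7 kcal/mol: this step lies inside that span. What to allow for on a next step of this class computed alike: 0.9 kcal/mol around the barrier at B3LYP-D3(BJ)/def2-SVP with the class's median added, as in eight of ten or more of these steps. For this step the sum is 18.1 kcal/mol and the barrier at B3LYP-D3(BJ)/def2-TZVP 17.7 kcal/mol: 0.4 kcal/mol apart, within the allowance; taken as it is, the barrier at B3LYP-D3(BJ)/def2-SVP misses that at B3LYP-D3(BJ)/def2-TZVP by 3.3 kcal/mol; this step is itself among the 163 steps counted.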